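`O=c1cc[cH:2][cH:6]o1`

Student: How much does the barrier of this hydrogen shift move when the level of theory is changed?

Tutor: Begin with the ring in which the bonds change. At the saddle point the reacting atoms C6, H6 and C2 form a ring of three atoms. To see where that ring comes from, read the reactant `O=c1cc[cH:2][cH:6]o1`. It is a six-membered ring holding one oxygen and bearing a carbonyl group. C6 is the ring carbon bonded to the ring oxygen, it carries H6, and its other ring neighbour is C2, which has a hydrogen of its own. Now read the product `O=C1C=C[CH2:2][C-:6]=[O+]1`. There the former H6 stands on C2, which has become a methylene carbon, while C6 has no hydrogen left and is drawn with a negative formal charge next to a positively charged ring oxygen. So the step is a shift of one hydrogen between two neighbouring carbons: C6-H6 breaks and C2-H6 forms, in the same step, and the hydrogen bridges the two carbons on its way.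

Two things are open. How high is the climb to that bridged arrangement, and how does the number answer to the level chosen? Before any energy, the convention: what follows is electronic energy at B3LYP-D3(BJ)/def2-SVP in the gas phase wherever nothing else is named, with each barrier counted from the minimum at the reactant end of the path.

The saddle point and the two minima beside it were optimised once, and every other level is a single point on those geometries. Going through the levels by name, on the geometries optimised at B3LYP-D3(BJ)/def2-SVP, the saddle point's and those of the minima on both sides, the barrier in electronic energy above the minimum at the reactant end of the path in the gas phase comes to 80.1 kcal/mol at B3LYP-D3(BJ)/def2-SVP, 79.9 kcal/mol at B3LYP/def2-SVP, 77.6 kcal/mol at M06-2X/def2-TZVP and 75.7 kcal/mol at ωB97M-V/def2-TZVP.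

Take the change closest to home, the removal of the dispersion correction. Here at B3LYP-D3(BJ)/def2-SVP, in electronic energy, the D3(BJ) dispersion term moves the barrier, counted from the minimum at the reactant end of the path, by 0.2 kcal/mol, which counts as about the same.

Next comes the change of both functional and basis set, in two versions. For one of them, in electronic energy in the gas phase, the change from B3LYP-D3(BJ)/def2-SVP to M06-2X/def2-TZVP//B3LYP-D3(BJ)/def2-SVP lowers the barrier, counted from the minimum at the reactant end of the path, by 2.4 kcal/mol. For the other, in electronic energy in the gas phase, the change from B3LYP-D3(BJ)/def2-SVP to ωB97M-V/def2-TZVP//B3LYP-D3(BJ)/def2-SVP lowers the barrier, counted from the minimum at the reactant end of the path, by 4.4 kcal/mol.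

What about the energy of the product end? At the geometry's own level the calculation gives a 65.3 kcal/mol reaction energy in electronic energy between the minima at the two ends of the path at B3LYP-D3(BJ)/def2-SVP in the gas phase. With the dispersion term left out it gives a 65.2 kcal/mol reaction energy in electronic energy between the minima at the two ends of the path at B3LYP/def2-SVP//B3LYP-D3(BJ)/def2-SVP in the gas phase. The two remaining levels follow in the same order as before, and the calculation gives a 62.8 kcal/mol reaction energy in electronic energy between the minima at the two ends of the path at M06-2X/def2-TZVP//B3LYP-D3(BJ)/def2-SVP in the gas phase and then a 60.3 kcal/mol reaction energy in electronic energy between the minima at the two ends of the path at ωB97M-V/def2-TZVP//B3LYP-D3(BJ)/def2-SVP in the gas phase.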